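Student: In `C[C:4]([C:7](=O)[C:5](C)(CN)[CH3:3])=[CH2:9]>>C[C:4](=[C:7]=O)[CH3:9].C[C:5](CN)=[CH2:3]`, which bonds change, and how high does the calculation put the barrier?

Look at the reactant `[CH2:9]=[C:4](C)[C:7](=O)[C:5](C)([CH3:3])CN` as drawn. The carbonyl carbon C7 sits between two carbons. On one side is C4, which carries a methyl group and the double bond to the methylene C9. On the other side is the quaternary C5, which carries an aminomethyl group and two methyl groups, one of them C3 with the hydrogen H3. The products are `C[C:4]([CH3:9])=[C:7]=O` and `[CH2:3]=[C:5](C)CN`. Set the pictures side by side: C9-H3 forms, C3-H3 breaks and C7-C5 breaks. C5-C3 rises to a double bond, C4-C7 rises to a double bond, and C4-C9 drops to a single bond. The reacting atoms C9, C4, C7, C5, C3 and H3 form a ring of six at the transition state.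

What would one expect from the structures alone? The forecaster reasoned that a carbon end of a double bond is a poor taker of hydrogen, so the barrier should be high. It reasoned that the quaternary C5 should weaken the bond to C7, and that the twofold substituted alkene in the making should help somewhat. The aminomethyl group was expected to be a spectator. The forecaster thought that the heavy-atom bond should be strongly stretched at the saddle point. The hydrogen was expected to sit near the middle between its two carbons, with the new bond to C9 somewhat under its middle mark. The forecaster concluded that C7-C5 would be further along than C9-H3.

The RGD1 data set reports no path followed from this saddle point at a DFT level; it assigned the saddle point to this reaction with a trained classifier. The saddle point and the energies are the set's: electronic energies at B3LYP-D3/TZVP in the gas phase, each side as the set optimised it, each molecule on its own. Ours, at B3LYP-D3(BJ)/def2-SVP on the set's geometries, are the bond orders (Wiberg, IAO basis) and the IAO charges.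

The optimised saddle point has lengths of 1.35 Å for C9-H3 and 1.39 Å for C3-H3 and 2.21 Å for C7-C5 at the transition state. On the new bond to hydrogen, the forecast of 1.42 Å for C9-H3 came out 0.07 Å too long, which counts as a hit. For the breaking carbon-carbon bond, the forecast of 2.15 Å for C7-C5 came out 0.06 Å too short, which counts as a hit.

How far has each bond come? For the two bonds to hydrogen, at the transition state, C3-H3 and C9-H3 are about equally far along. In shares of bond order, C9-H3 stands at 50% of its change in bond order at the transition state, and C7-C5 stands at 62% of its change in bond order. The blind forecast that C7-C5 would be further along than C9-H3 at the transition state has the numbers leaning in its favour: they put C7-C5 ahead, though not by enough on every measure for a firm call.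

Now the energies. The calculation finds a barrier of 60.7 kcal/mol above the reactant. As to this height, the blind forecast of 62.0 kcal/mol for the barrier came out 1.3 kcal/mol too high, which counts as a hit. The two sides differ by a reaction energy of 23.1 kcal/mol. For the way back there is a reverse barrier above the separate products that comes to 37.6 kcal/mol.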